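The forecaster saw the structures, the bonds that change, the level and the medium. It saw no number of the calculation. I start where it started, with the drawing.

Here is the step: `CC[C:7]1=[C:9](C(F)(F)F)[C@H:8]2CC[C@@H:6]1[C:4]2=[O:3]>>CC[C:7]1=[CH:6]CC[CH:8]=[C:9]1C(F)(F)F.[C-:4]#[O+:3]`.

The step drawn here, read from left to right, is a cheletropic loss of carbon monoxide from a cyclic ketone to a diene.

I read the reactant first. It is bicyclic: a six-membered carbocycle spanned by a one-carbon carbonyl bridge. C4 carries O3 and is bonded to the two bridgeheads, C6 and C8. C7 and C9 share the ring double bond. The ethyl group sits on C7, and the trifluoromethyl group sits on C9. C6 is bonded to C7, and C8 is bonded to C9. Two methylene groups close the other side of the ring.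

Now the product side. C8-C4 and C6-C4 break. C8-C9 and C7-C6 rise to double bonds, and C4-O3 rises to a triple bond. C9-C7 drops to a single bond. The product ring keeps six atoms, and the bridge leaves as carbon monoxide. That settles the bookkeeping.

Next comes the forecaster's reasoning. The forecaster expected a large driving force. It reasoned that a conjugated diene and departing carbon monoxide would pay for the step. It thought the alkene between C7 and C9 would assist the breaking bonds. It concluded that these two helps should keep the barrier down.

The substituents came next in its reasoning. The forecaster reasoned that the ethyl group on C7 would push electrons toward C6. It thought the trifluoromethyl group on C9 would make the C8 side less helpful. It expected C6-C4 to stretch further than C8-C4 at the transition state.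

The forecaster judged that so favourable a step should have no late transition state. It argued that both bonds would need real stretching before the conjugation paid off. It concluded that the transition state would be central.

Now I turn to the calculation, one question at a time. What kind of point am I looking at? The calculation assigns the saddle point a single imaginary frequency of 474i cm-1. The path has a single stage. Of the stretching of the two breaking bonds in the imaginary mode, C8-C4 makes up 57%; of the stretching of the two breaking bonds in the imaginary mode, C6-C4 makes up 43%.

I take the bridge bonds now. The path starts with a C8-C4 distance of 1.55 Å at the reactant end of the path and a C6-C4 distance of 1.55 Å. The optimised structure of the saddle point has a C8-C4 distance of 2.07 Å at the transition state. The forecast of 1.88 Å for C8-C4 came out 0.19 Å too short. I stay on that structure for the other bridge bond and read a C6-C4 distance of 2.14 Å. The forecast of 2.15 Å for C6-C4 came out 0.01 Å too long, which counts as a hit. Side by side, C6-C4 at the transition state, 2.14 Å, is longer than C8-C4, 2.07 Å.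

Distances alone leave the electrons out, so I go on to how far each bond has changed. By bond order is meant the Wiberg bond order in the IAO basis, by charge the IAO charge, at B3LYP-D3(BJ)/def2-SVP. The bond order of C8-C4 at the transition state, 0.41, and that of C6-C4, 0.37, are about the same. Around the ring I find C8-C9 with a bond order of 1.35 at the transition state, C7-C6 with a bond order of 1.39 and C9-C7 with a bond order of 1.34. The departing carbonyl has C4-O3 with a bond order of 2.25. Its carbon carries 0.40 e on C4 at the reactant end of the path and 0.20 e on C4 at the transition state.

Then I want the progress of the two bridge bonds. C8-C4 stands at 55% of its change in bond order. C6-C4 stands at 59% of its change in bond order. On average the two breaking bonds stand at 57% of their change in bond order. The saddle point also has a synchronicity of 0.96 at the transition state. As to its position on the path, the blind forecast that the transition state would be central holds: the saddle point is central.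

One question remains: how high is the climb? What follows is free energy (harmonic, 1 M) at ωB97M-V/def2-TZVP on geometries from B3LYP-D3(BJ)/def2-SVP in the gas phase wherever nothing else is named, with each barrier counted from the minimum at the reactant end of the path. The calculation gives a 36.0 kcal/mol barrier in free energy (harmonic, 1 M) above the minimum at the reactant end of the path at ωB97M-V/def2-TZVP//B3LYP-D3(BJ)/def2-SVP in the gas phase. The blind forecast of 27.0 kcal/mol for the barrier in free energy (harmonic, 1 M) above the minimum at the reactant end of the path at ωB97M-V/def2-TZVP//B3LYP-D3(BJ)/def2-SVP in the gas phase came out 9.0 kcal/mol too low.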